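Read as drawn, the pair shares one molecule, the vinyl azide `C=C[N:4]=[N+:1]=[N-:3]`, and differs in its terminal alkyne: `FC(F)(F)OC[C:8]#[CH:9]` in the trifluoromethoxy member and `c1cc(C[C:8]#[CH:9])co1` in the 3-furyl member. The two reactions are `C=C[N:4]=[N+:1]=[N-:3].FC(F)(F)OC[C:8]#[CH:9]>>C=C[n:4]1[n:1][n:3][c:8](COC(F)(F)F)[cH:9]1` and `C=C[N:4]=[N+:1]=[N-:3].c1cc(C[C:8]#[CH:9])co1>>C=C[n:4]1[n:1][n:3][c:8](Cc2ccoc2)[cH:9]1`. Both draw the same change at the reacting atoms. N4, the azide nitrogen bearing the vinyl group, forms a new bond to the terminal alkyne carbon C9, and the terminal azide nitrogen N3 forms a new bond to C8. The varied group stands on neither of these carbons. It sits on the methylene joined to C8, one atom away from the reacting alkyne, while C9 carries a hydrogen. In the trifluoromethoxy member that methylene bears the oxygen of the group; in the 3-furyl member it bears a carbon of the furan ring.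

From the structures, the forecaster reasoned that the group would act on C8 through the saturated methylene alone. It expected the trifluoromethoxy group to be a strong inductive acceptor that should make C8 and C9 more electrophilic. The forecaster thought that such withdrawal on the alkyne would accelerate the cycloaddition. The 3-furyl group was thought to be an essentially neutral spacer that could offer a weak dispersive contact. The forecaster concluded that the inductive effect should outweigh that contact and that the trifluoromethoxy member should have the lower barrier by a small margin.

The setting, unless another is named: electronic energy, ωB97M-V/def2-TZVP//B3LYP-D3(BJ)/def2-SVP, the gas phase, with a barrier measured from the separated molecules. On the ordering of the two members, the blind forecast that the trifluoromethoxy member would have the lower barrier holds: the barrier in electronic energy above the separated molecules at ωB97M-V/def2-TZVP//B3LYP-D3(BJ)/def2-SVP in the gas phase for the 3-furyl member, 20.4 kcal/mol, is higher than that for the trifluoromethoxy member, 18.4 kcal/mol. The size of the gap: the blind forecast of 1.1 kcal/mol for the gap by which the trifluoromethoxy member would lie below the other, both barriers taken in electronic energy above the separated molecules at ωB97M-V/def2-TZVP//B3LYP-D3(BJ)/def2-SVP in the gas phase, came out 0.9 kcal/mol too small, which counts as a hit. In the calculation, the barrier in electronic energy above the separated molecules at ωB97M-V/def2-TZVP//B3LYP-D3(BJ)/def2-SVP in the gas phase of the 3-furyl member lies 2.0 kcal/mol above that of the trifluoromethoxy member.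

Each transition state can now be taken bond by bond. The bond orders are of Wiberg's kind, in the IAO basis, at B3LYP-D3(BJ)/def2-SVP. C8 is the alkyne carbon joined to the methylene that bears the changed group. The bond to ask about is therefore N3-C8, and then N4-C9 at the terminal carbon. For the 3-furyl member, N3-C8 and N4-C9 are about equally far along at the transition state of the 3-furyl member, and at the transition state of the trifluoromethoxy member, N4-C9 and N3-C8 are about equally far along. Across the pair, the two members are about the same in the mean share of their change in bond order that the two forming bonds have made, the share of its change in bond order that N4-C9 has made, the share of its change in bond order that N3-C8 has made and the synchronicity, all at the transition state. As for the place on the path, the transition state is early in both members.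

The step ends at the triazoles `C=Cn1cc(COC(F)(F)F)nn1` and `C=Cn1cc(Cc2ccoc2)nn1`, each with its new five-membered ring. The reaction energy in electronic energy between the separate, relaxed molecules of the two sides at ωB97M-V/def2-TZVP//B3LYP-D3(BJ)/def2-SVP in the gas phase for the trifluoromethoxy member, -74.7 kcal/mol, and that for the 3-furyl member, -74.0 kcal/mol, are about the same. The same two transition states give a second pair of barriers: the barrier in electronic energy above the separated molecules at B3LYP-D3(BJ)/def2-SVP in the gas phase for the trifluoromethoxy member, 12.2 kcal/mol, is lower than that for the 3-furyl member, 14.0 kcal/mol.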